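The question: which bonds change, and between which labelled atoms, in `c1ccc([C:7]2=[C:2](C3CC3)[C:9](=[O:10])[C:8](=[O:4])[O:3]2)cc1>>[O+:4]#[C-:8].c1ccc([C:7](=[O:3])[C:2](C2CC2)=[C:9]=[O:10])cc1`?

A phenyl group sits on C7 and a cyclopropyl group on C2, and these two carbons are the ends of the ring's carbon-carbon double bond. As drawn, from left to right, this step is a loss of carbon monoxide from a furan-2,3-dione to an alpha-oxoketene.

The reactant `[O:4]=[C:8]1[O:3][C:7](c2ccccc2)=[C:2](C2CC2)[C:9]1=[O:10]` is a five-membered ring of O3, C7, C2, C9 and C8, with O3 as its only ring oxygen. C8 is a lactone carbonyl carbon: it carries O4 by a double bond and is joined to O3 and to C9. C9 is a ketone carbon, carrying O10 and bonded to C2.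

Two bonds break, O3-C8 and C8-C9, and both are bonds of C8. C8 leaves with O4 as `[C-:8]#[O+:4]`, and C8-O4, drawn double in the ring compound, is drawn triple there, with a formal negative charge on C8 and a formal positive charge on O4. The ring opens, and the other atoms form the chain of `[O:10]=[C:9]=[C:2]([C:7](=[O:3])c1ccccc1)C1CC1`. In it O3-C7 rises to a double bond, and C7 is a ketone carbon bearing the phenyl group. C2-C7 drops to a single bond. C9-C2 rises to a double bond, and C9, with double bonds to C2 and to O10, is the central carbon of the ketene unit.

The structures are the gas-phase ones throughout, and a solvent model is laid on them in single-point calculations; the barriers told here are electronic energies, all at B3LYP-D3(BJ)/def2-SVP; as its zero a barrier has the reactant at its lowest located minimum. This step has a barrier of 35.3 kcal/mol in the gas phase and one of 36.8 kcal/mol in a conductor-like polarizable continuum model of toluene: a change of +1.5 kcal/mol. In the class as counted, 368 steps, the same change of medium shifts the barrier by +1.7 kcal/mol in the median, and by +0.9 kcal/mol to +2.0 kcal/mol in eight of ten; this step, itself counted, lies within that span. For a further step that belongs to this class, add 1.7 kcal/mol to the value in the gas phase, and the result estimates that step's barrier in the conductor-like model of toluene; that estimate has a margin of 0.8 kcal/mol, the span's greatest distance from the median; the margin speaks of the shift alone and leaves open whether the continuum model is right. This step's barrier by the rule is 35.3 kcal/mol plus 1.7 kcal/mol, which is 37.0 kcal/mol, and the calculation in the conductor-like model of toluene has 36.8 kcal/mol, a distance of 0.2 kcal/mol, inside the margin; with nothing added the gap would be 1.5 kcal/mol.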